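We start with what sits on the reacting atoms in `Fc1cccc([CH2:5][OH:8])c1.FC[CH:1]=[O:6]>>Fc1cccc([CH:5]=[O:8])c1.FC[CH2:1][OH:6]`. C5 carries H5, the hydroxyl oxygen O8 with its H8, and a six-membered benzene ring that has a fluorine meta to the point of attachment. On the other molecule, C1 is a carbonyl carbon, double-bonded to O6, and it bears a hydrogen and a fluoromethyl group. Neither molecule has a formal charge anywhere.

Now we follow the atoms across the arrow. H5 leaves C5 and ends up on C1, so H5-C5 breaks and H5-C1 forms. H8 leaves O8 and ends up on O6, so O8-H8 breaks and H8-O6 forms. On the right, C5-O8 rises to a double bond and C1-O6 drops to a single bond. As drawn, from left to right, this step is an uncatalysed transfer of two hydrogens from an alcohol to a carbonyl group.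

The saddle point and the minima on both sides are optimised at B3LYP-D3(BJ)/def2-SVP. We keep those structures and take single points at four other levels. That leaves two open questions on the board. How high is the saddle point at each level? And how far does each of those numbers stand from the one at the level of the geometry?

Unless the sentence names something else, read every energy as electronic energy at B3LYP-D3(BJ)/def2-SVP in the gas phase and every barrier as measured from the separated molecules. The calculation gives a barrier of 14.9 kcal/mol above the separated molecules, in electronic energy at B3LYP-D3(BJ)/def2-SVP in the gas phase. Beside it on the board we write a barrier of 13.0 kcal/mol above the separated molecules, in electronic energy at PBE0-D3(BJ)/def2-SVP//B3LYP-D3(BJ)/def2-SVP in the gas phase. The next line carries a barrier of 22.3 kcal/mol above the separated molecules, in electronic energy at M06-2X/6-31G(d)//B3LYP-D3(BJ)/def2-SVP in the gas phase. Under that comes a barrier of 23.8 kcal/mol above the separated molecules, in electronic energy at ωB97X-D/def2-TZVP//B3LYP-D3(BJ)/def2-SVP in the gas phase. The final line holds a barrier of 25.0 kcal/mol above the separated molecules, in electronic energy at ωB97M-V/def2-TZVP//B3LYP-D3(BJ)/def2-SVP in the gas phase.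

What about the two ends of the step? Each side, as drawn, is one alcohol and one carbonyl compound. We begin this column with a reaction energy of -8.2 kcal/mol between the separate, relaxed molecules of the two sides, in electronic energy at B3LYP-D3(BJ)/def2-SVP in the gas phase. Its neighbour is a reaction energy of -7.6 kcal/mol between the separate, relaxed molecules of the two sides, in electronic energy at PBE0-D3(BJ)/def2-SVP//B3LYP-D3(BJ)/def2-SVP in the gas phase. Below that we enter a reaction energy of -7.7 kcal/mol between the separate, relaxed molecules of the two sides, in electronic energy at M06-2X/6-31G(d)//B3LYP-D3(BJ)/def2-SVP in the gas phase. The next entry is a reaction energy of -6.9 kcal/mol between the separate, relaxed molecules of the two sides, in electronic energy at ωB97X-D/def2-TZVP//B3LYP-D3(BJ)/def2-SVP in the gas phase. The column closes with a reaction energy of -6.8 kcal/mol between the separate, relaxed molecules of the two sides, in electronic energy at ωB97M-V/def2-TZVP//B3LYP-D3(BJ)/def2-SVP in the gas phase.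

Now we return to the barriers and take the second question, line by line, in the order we have used so far. On the first line, set against B3LYP-D3(BJ)/def2-SVP, PBE0-D3(BJ)/def2-SVP//B3LYP-D3(BJ)/def2-SVP lowers the barrier, counted from the separated molecules, by 1.9 kcal/mol; both barriers are in electronic energy in the gas phase. On the second, set against B3LYP-D3(BJ)/def2-SVP, M06-2X/6-31G(d)//B3LYP-D3(BJ)/def2-SVP raises the barrier, counted from the separated molecules, by 7.4 kcal/mol; both barriers are in electronic energy in the gas phase. On the third, set against B3LYP-D3(BJ)/def2-SVP, ωB97X-D/def2-TZVP//B3LYP-D3(BJ)/def2-SVP raises the barrier, counted from the separated molecules, by 8.9 kcal/mol; both barriers are in electronic energy in the gas phase. And on the fourth, set against B3LYP-D3(BJ)/def2-SVP, ωB97M-V/def2-TZVP//B3LYP-D3(BJ)/def2-SVP raises the barrier, counted from the separated molecules, by 10.1 kcal/mol; both barriers are in electronic energy in the gas phase.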